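`[cH:10]1[cH:5][n:4][n:6][cH:9][n:3]1.COC(=O)O[CH:1]=[CH2:8]`

I look at the groups on the reacting atoms. In the ring, C9 sits between N6 and N3, and C5 sits between N4 and C10. On the alkene, C1 carries the oxygen of the carbonate group, and C8 is a methylene end with no substituent. Here is the step: `[cH:10]1[cH:5][n:4][n:6][cH:9][n:3]1.COC(=O)O[CH:1]=[CH2:8]>>COC(=O)O[C@H:1]1[C@@H:9]2[N:6]=[N:4][C@@H:5]([CH:10]=[N:3]2)[CH2:8]1`

As drawn, from left to right, this step is a Diels-Alder reaction of an azine with an alkene.

Which bonds must change? Two bonds form: C5-C8 and C9-C1. C8-C1 drops to a single bond. N4-N6 rises to a double bond, and so does C10-N3.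

Now the height of the climb. The forecaster reasoned that the nitrogen-rich ring would supply the low-lying empty orbital and that the oxygen on C1 would make the alkene the electron-rich partner. The forecaster argued that the acyl part of the carbonate would dampen that oxygen's donation. It concluded that the alkene would be only moderately activated, so the barrier should lie above that of a strong enol ether and below that of an unactivated alkene.

Then the energy of the whole step. The forecaster reasoned that two new sigma bonds replacing two pi bonds would be strongly favourable. It expected the ring's lost stabilization, the bicyclic adduct and the azo bridge to pay back part of that. The forecaster expected a clearly downhill step, though not a dramatic one, since nitrogen would not yet have left.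

I need numbers now. Energies are given in electronic energy at ωB97M-V/def2-TZVP//B3LYP-D3(BJ)/def2-SVP in the gas phase and a barrier is counted from the separated molecules, unless something else is named.

I start with the climb. The calculation gives a barrier of 20.8 kcal/mol at ωB97M-V/def2-TZVP//B3LYP-D3(BJ)/def2-SVP in the gas phase, in electronic energy, above the separated molecules.

The blind forecast of 23.0 kcal/mol for the barrier in electronic energy above the separated molecules at ωB97M-V/def2-TZVP//B3LYP-D3(BJ)/def2-SVP in the gas phase came out 2.2 kcal/mol too high.

Next I keep the structures and change the level. Keeping the structures of the saddle point and of the minima on both sides as B3LYP-D3(BJ)/def2-SVP gave them, the barrier in electronic energy above the separated molecules in the gas phase is 16.8 kcal/mol at B3LYP-D3(BJ)/def2-SVP, 17.8 kcal/mol at M06-2X/6-311+G(d,p), 16.4 kcal/mol at M06-2X/6-31G(d), 21.1 kcal/mol at ωB97X-D/6-311+G(d,p) and 20.8 kcal/mol at ωB97M-V/def2-TZVP.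

I take the shifts one at a time. Going from B3LYP-D3(BJ)/def2-SVP to M06-2X/6-311+G(d,p)//B3LYP-D3(BJ)/def2-SVP, in electronic energy in the gas phase, moves the barrier, counted from the separated molecules, by 1.0 kcal/mol: the two values count as about the same. Then, going from B3LYP-D3(BJ)/def2-SVP to M06-2X/6-31G(d)//B3LYP-D3(BJ)/def2-SVP, in electronic energy in the gas phase, moves the barrier, counted from the separated molecules, by 0.4 kcal/mol: the two values count as about the same. Finally, going from B3LYP-D3(BJ)/def2-SVP to ωB97X-D/6-311+G(d,p)//B3LYP-D3(BJ)/def2-SVP, in electronic energy in the gas phase, raises the barrier, counted from the separated molecules, by 4.3 kcal/mol.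

Now I ask where the step leads.

The step has a -12.9 kcal/mol reaction energy at ωB97M-V/def2-TZVP//B3LYP-D3(BJ)/def2-SVP in the gas phase, in electronic energy, between the minima at the two ends of the path.

It also has a -6.5 kcal/mol reaction energy at B3LYP-D3(BJ)/def2-SVP in the gas phase, in electronic energy, between the minima at the two ends of the path.

It shows a -18.7 kcal/mol reaction energy at ωB97M-V/def2-TZVP//B3LYP-D3(BJ)/def2-SVP in the gas phase, in electronic energy, between the separate, relaxed molecules of the two sides.

The blind forecast of -17.0 kcal/mol for the reaction energy in electronic energy between the separate, relaxed molecules of the two sides at ωB97M-V/def2-TZVP//B3LYP-D3(BJ)/def2-SVP in the gas phase came out 1.7 kcal/mol too high, which counts as a hit.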